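The forecaster had the drawn structures, the bonds that change, the level and the medium in front of it, and it had not one number from the calculation. The reaction it was shown is `C1C[N+:9]([O-:8])=[CH:1]C1.C[C:3](C)=[CH:2]C(=O)C(F)(F)F>>C[C:3]1(C)[O:8][N:9]2CCC[C@@H:1]2[C@H:2]1C(=O)C(F)(F)F`.

The step drawn here, read from left to right, is a 1,3-dipolar cycloaddition of a nitrone to an alkene.

Partner A is `[O-:8][N+:9]1=[CH:1]CCC1`, which bears C1, O8 and N9, and partner B is `C[C:3](C)=[CH:2]C(=O)C(F)(F)F`, which bears C2 and C3. Partner A is a five-membered ring in which N9 carries a positive charge and O8 a negative one, with a double bond joining N9 to C1. Partner B has a double bond between C2 and C3. C3 carries two methyl groups and C2 carries the trifluoroacetyl group. Two bonds form, C1-C2 and O8-C3. C1-N9 drops to a single bond, and C2-C3 drops to a single bond. Every atom on the left ends up in the product, where O8, N9, C1, C2 and C3 make a new five-membered ring, fused to the old ring through N9 and C1. The carbon with the two methyl groups ends up bonded to O8, and the carbon with the trifluoroacetyl group ends up bonded to C1.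

From these structures the forecaster reasoned that the trifluoroacetyl group would pull down the empty orbital of the alkene. It expected partner A to feed in from a filled orbital, and mistakenly put that orbital's biggest lobe on C1, though a nitrone's HOMO is largest on the oxygen. It reasoned that the main interaction would therefore run between C1 and the alkene. The forecaster thought the two methyl groups would make C3 the harder carbon to reach. It thought O8 would be the smaller and more nucleophilic end of partner A. The forecaster concluded that C1-C2 would be clearly shorter than O8-C3 at the transition state. It pictured the climb as the price of bending both partners out of shape and closing the two bonds against each other. It expected the two methyl groups on C3 to add to that cost. It guessed a figure for the barrier from all this, and it judged that the transition state would be central.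

A chemist reading the result wants the distances of the two new bonds before anything else. The saddle point has C1-C2 at 2.31 Å at the transition state. The forecast of 2.15 Å for C1-C2 turned out 0.16 Å too short. For the other new bond, the optimised structure has O8-C3 at 1.79 Å. The forecast of 2.40 Å for O8-C3 turned out 0.61 Å too long. The ring in the product has C1-C2 at 1.54 Å at the product end of the path and O8-C3 at 1.42 Å.

What the climb costs comes next, and the convention for it needs stating. Unless something else is named, an energy here is an electronic energy at ωB97M-V/def2-TZVP on geometries from B3LYP-D3(BJ)/def2-SVP in the gas phase and a barrier is counted from the separated molecules. Level after level on the same structures (the saddle point and the minima on both sides, from B3LYP-D3(BJ)/def2-SVP), the barrier in electronic energy above the separated molecules in the gas phase reads 4.3 kcal/mol at M06-2X/def2-TZVP, 6.8 kcal/mol at ωB97X-D/def2-TZVP and 3.2 kcal/mol at ωB97M-V/def2-TZVP. The blind forecast of 16.0 kcal/mol for the barrier in electronic energy above the separated molecules at ωB97M-V/def2-TZVP//B3LYP-D3(BJ)/def2-SVP in the gas phase turned out 12.8 kcal/mol too high.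

Then the partners themselves, which have to bend out of their relaxed shapes to reach the saddle point. The electronic distortion energy of partner A at B3LYP-D3(BJ)/def2-SVP in the gas phase, 14.0 kcal/mol, is smaller than that of partner B, 18.7 kcal/mol. Once bent, they meet each other, and for that contact the calculation gives an electronic interaction energy of -32.7 kcal/mol between the two distorted partners at the transition state at B3LYP-D3(BJ)/def2-SVP in the gas phase. Their frontier orbitals can be set side by side as well. The gap from the HOMO of partner B to the LUMO of partner A at B3LYP-D3(BJ)/def2-SVP, 7.1 eV, is larger than the gap from the HOMO of partner A to the LUMO of partner B at B3LYP-D3(BJ)/def2-SVP, 3.5 eV. Past the saddle point the ring closes, and the whole step comes to a reaction energy of -31.8 kcal/mol between the separate, relaxed molecules of the two sides, in electronic energy at ωB97M-V/def2-TZVP//B3LYP-D3(BJ)/def2-SVP in the gas phase.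

That leaves the look of the transition state. By bond order is meant the Wiberg bond order in the IAO basis, at B3LYP-D3(BJ)/def2-SVP. The two new bonds appear as C1-C2 with a bond order of 0.30 at the transition state and O8-C3 with a bond order of 0.55. Among the bonds already present, the same structure has C1-N9 with a bond order of 1.41, C2-C3 with a bond order of 1.22 and O8-N9 with a bond order of 1.12. C1-C2 stands at 31% of its change in bond order, and O8-C3 stands at 58% of its change in bond order. The two forming bonds have made 44% of their change in bond order on average. The step carries a synchronicity of 0.69 at the transition state. At the transition state, C1-C2 is less advanced than O8-C3. The blind forecast that the transition state would be central holds: the saddle point is central.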